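`COC(=O)C[C:7]1=[C:8](Cl)[CH2:3][S:9](=O)(=O)[CH2:2]1`

Look at the reactant as drawn. It is a ring of five atoms, with one sulfur and four carbons. S9 carries two oxygens and is bonded to the two methylene carbons, C2 and C3. The other two ring atoms, C7 and C8, are joined by the ring's double bond. C7 carries a side arm, a methylene group that leads on to a methyl ester, and C8 carries the chlorine. C2 and C3 therefore differ in their neighbours: C2 stands next to the carbon with the ester arm, and C3 stands next to the carbon with the chlorine.

Written out, the step is `COC(=O)C[C:7]1=[C:8](Cl)[CH2:3][S:9](=O)(=O)[CH2:2]1>>COC(=O)C[C:7]([C:8](Cl)=[CH2:3])=[CH2:2].O=[S:9]=O`. As drawn, from left to right, this step is a cheletropic loss of sulfur dioxide from a 3-sulfolene to a diene.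

What has to change? C3-S9 and C2-S9 break. C3-C8 rises to a double bond, C7-C2 rises to a double bond, and C8-C7 drops to a single bond. On the right of the arrow you find an open chain with two terminal methylene groups, and the chlorine and the ester arm stay on the carbons that carried them in the ring.

What would one expect from these structures alone? The forecaster expected the path to run in one stage through one transition state. It reasoned that a species with one carbon-sulfur bond cut would be a zwitterion or a diradical. It argued that nothing in such a species would stabilise it enough to make a minimum.

And which bond should go first? The forecaster reasoned that the chlorine lone pair on C8 would feed into the growing allylic system on the C3 side, but was probably mistaken: C8 is that system's middle carbon, where a lone pair does little to stabilise a charge or radical. It thought that the ester arm on C7 would offer no such donation. It expected C3-S9 to change before C2-S9.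

The forecaster expected a central transition state, with both carbon-sulfur bonds stretched at that point. It reasoned that the two bonds to sulfur would have to weaken before the diene conjugation and the strong sulfur-oxygen bonds could pay the cost back, and it judged the barrier from that.

Now you follow the reaction along its path, with two conventions to settle first. The level is B3LYP-D3(BJ)/def2-SVP in the gas phase and the energies are given in electronic energy, unless something else is named; a barrier is counted from the minimum at the reactant end of the path. The bond orders are of Wiberg's kind, in the IAO basis.

Keep your eye on the two bonds to sulfur, since they are the ones that break. At 3% of the stretch of the path in which the bonds change the electronic energy at B3LYP-D3(BJ)/def2-SVP in the gas phase is 4.6 kcal/mol above the minimum at the reactant end of the path, with C3-S9 at 1.88 Å (bond order 0.69), C2-S9 at 1.90 Å (0.69).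

Where does the transition state lie? The transition state comes at 48% of the stretch of the path in which the bonds change. The blind forecast that the transition state would be central holds: judged by how far the bond changes have come, the transition state is central.

How high is the summit? The climb comes out as an 18.9 kcal/mol barrier in electronic energy above the minimum at the reactant end of the path at B3LYP-D3(BJ)/def2-SVP in the gas phase. Beside it stands a 33.5 kcal/mol barrier in electronic energy above the minimum at the reactant end of the path at ωB97M-V/def2-TZVP//B3LYP-D3(BJ)/def2-SVP in the gas phase. On the height, the blind forecast of 33.0 kcal/mol for the barrier in electronic energy above the minimum at the reactant end of the path at B3LYP-D3(BJ)/def2-SVP in the gas phase lies 14.1 kcal/mol over the calculated value.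

Do the two bonds to sulfur change together or one after the other? C3-S9 is half changed at 48% of the stretch of the path in which the bonds change; C2-S9 is half changed at 42% of that stretch. The blind forecast that C3-S9 would change before C2-S9 along the path has the numbers leaning against it: they put C2-S9 ahead, though not by enough on every measure for a firm call.

And what is the overall shape of the path? The forecast that the path would run in one stage holds: along the path the bonds change in one stage.

Past the summit, look at the two bonds to sulfur once more, and at the energy beside them. At 99% of the stretch of the path in which the bonds change the electronic energy at B3LYP-D3(BJ)/def2-SVP in the gas phase is 7.8 kcal/mol above the minimum at the reactant end of the path, with C3-S9 at 2.81 Å (bond order 0.07), C2-S9 at 2.92 Å (0.04). At 99% of that stretch the path is not yet at its end: the energy there lies 9.0 kcal/mol above the minimum at the product end of the path. The calculation gives a reaction energy in electronic energy between the minima at the two ends of the path at B3LYP-D3(BJ)/def2-SVP in the gas phase that comes to -1.2 kcal/mol. A basis as small as def2-SVP describes oxidised sulfur poorly. This step's reaction energy is better taken from ωB97M-V/def2-TZVP, which on the same geometries gives +11.4 kcal/mol. In electronic energy the step is therefore uphill, not downhill.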